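In `CN(C)C(=O)C[C:9][O:2]C.C[SiH3:8]>>CN(C)C(=O)C[C@@H:9]([O:2]C)[SiH2:8]C`, which of the two new bonds at C9 has come further at the transition state?

As drawn, from left to right, this step is an insertion of a singlet carbene into the Si-H bond of a hydrosilane. Partner A is `C[O:2][C:9]CC(=O)N(C)C`, which bears O2 and C9, and partner B is `C[SiH3:8]`, which bears H8 and Si8.

Start with what you can read off the drawing. C9 begins with two neighbours, O2 and a methylene carbon, and that methylene carbon leads on to the carbonyl of the dimethylamide group. O2 bears a methyl group. Si8 bears a methyl group and three hydrogens, and H8 is one of those three. What has to change? Two bonds form, C9-Si8 and C9-H8, and one breaks, Si8-H8. H8 leaves Si8 and ends on C9, while Si8 keeps its methyl group and its other two hydrogens. In the product, C9 has four neighbours: O2, the methylene carbon, Si8 and the former H8.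

That leaves you with some open questions. Do silicon and hydrogen arrive at C9 in equal measure? Which partner passes charge to the other? Where on the path does the transition state lie?

Go to the saddle point and take the lengths. The optimised structure has C9-Si8 at 2.29 Å and C9-H8 at 2.12 Å and Si8-H8 at 1.53 Å at the transition state. Set these beside C9-Si8 at 1.91 Å at the product end of the path and C9-H8 at 1.11 Å, and beside Si8-H8 at 1.50 Å at the reactant end of the path.

How far has each bond come? For that you need bond orders, and bond orders are Wiberg bond orders in the IAO basis and charges are IAO charges, at B3LYP-D3(BJ)/def2-SVP. At the saddle point you find a bond order of 0.37 for C9-Si8 at the transition state, a bond order of 0.12 for C9-H8 and a bond order of 0.79 for Si8-H8. C9-Si8 stands at 36% of its change in bond order. C9-H8 stands at 12% of its change in bond order, and Si8-H8 stands at 16% of its change in bond order. There is your answer to the opening question: at the transition state, C9-Si8 is further along than C9-H8. And the two bonds that H8 shares? Here, at the transition state, Si8-H8 and C9-H8 are about equally far along.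

You can also look at the bond from C9 to O2, drawn single on both sides. In the calculation it has a bond order of 1.44 for O2-C9 at the transition state.

Which way does the charge go? Partner A has given up 0.12 e of charge at the transition state, and partner B has taken up 0.12 e of charge at the transition state. The frontier orbitals sit beside that: the gap from the HOMO of partner B to the LUMO of partner A at B3LYP-D3(BJ)/def2-SVP, 7.7 eV, is larger than the gap from the HOMO of partner A to the LUMO of partner B at B3LYP-D3(BJ)/def2-SVP, 6.4 eV.

Where does this point lie on the path? The three forming and breaking bonds have made 21% of their change in bond order on average at the transition state, and the transition state is early.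

Now for the energy. Here, unless something else is named, barriers are counted from the complex of the two partners and given in electronic energy with zero-point energy, in the gas phase, at ωB97X-D/def2-TZVP//B3LYP-D3(BJ)/def2-SVP. How high is the climb? The calculation gives a barrier of 2.4 kcal/mol at ωB97X-D/def2-TZVP//B3LYP-D3(BJ)/def2-SVP in the gas phase, in electronic energy with zero-point energy, above the complex of the two partners. And where does the step end? The computed end point comes with a reaction energy of -61.7 kcal/mol at ωB97X-D/def2-TZVP//B3LYP-D3(BJ)/def2-SVP in the gas phase, in electronic energy with zero-point energy, between the minima at the two ends of the path.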